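The bonds to be made and broken in `CCC1(CC)CC[C:8](=[O+:9][O-:6])[CH2:5]C1>>CCC1(CC)CC[C:8]([O:9][OH:6])=[CH:5]C1` are H5-O6, which forms, and H5-C5, which breaks. The step drawn here, read from left to right, is a 1,4-shift of a hydrogen from the syn alkyl group of a carbonyl oxide to its end oxygen. The reactant `CCC1(CC)CC[C:8](=[O+:9][O-:6])[CH2:5]C1` is a carbonyl oxide on a six-membered carbocycle. Its ring carbon C8 carries a double bond to O9, and O9 a single bond to the terminal oxygen O6; as drawn, O9 bears the formal positive charge and O6 the formal negative charge. C5, the ring methylene carbon next to C8, holds H5 and one further hydrogen, and its other ring neighbour is a methylene carbon joined to the ring carbon that bears two ethyl groups. H5 passes from C5 to O6. C5-C8 rises to a double bond and C8-O9 drops to a single bond. The product `CCC1(CC)C[CH:5]=[C:8]([O:9][OH:6])CC1` is an alkenyl hydroperoxide with no formal charges: a cyclohexene whose alkene carbon C8 bears the chain of O9, O6 and H5, while C5, the other alkene carbon, carries one hydrogen. All barriers rest on electronic energies from B3LYP-D3(BJ)/def2-SVP; as its zero a barrier has the reactant at its lowest located minimum; a solvent model enters by single points alone, on the geometries optimised in the gas phase. In the gas phase this step's barrier is 15.0 kcal/mol; in a conductor-like polarizable continuum model of toluene it is 16.6 kcal/mol, and the shift is +1.6 kcal/mol. Among the steps counted for the class, 63 in all, a median shift of +1.0 kcal/mol is found, and a span of +0.5 kcal/mol to +1.6 kcal/mol for eight of ten; this step does not belong to those counted and lies at the upper edge of that span. For a further step that belongs to this class, the barrier in the gas phase plus 1.0 kcal/mol serves as the estimate of the one in the conductor-like model of toluene; the margin on that is 0.6 kcal/mol (so far does the span reach from its median); such a margin leaves the continuum model's own error aside; the margin of this class is larger than half of its median shift (0.6 kcal/mol against 1.0 kcal/mol): in eight of ten counted steps the barrier shifts the same way, by +0.5 kcal/mol at one end and +1.6 kcal/mol at the other, so the class gives the direction and not the size. For the step at hand, 15.0 kcal/mol plus 1.0 kcal/mol gives 16.0 kcal/mol; the calculation in the conductor-like model of toluene gives 16.6 kcal/mol; the gap, 0.6 kcal/mol, lies inside the margin; the barrier in the gas phase, left as it is, lies 1.6 kcal/mol from the value computed in the conductor-like model of toluene.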